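Two bonds form in `COc1cc[n:4]cc1.C1CC1[C:8](=[O:2])[O:6][OH:9]>>COc1cc[n+:4]([O-:9])cc1.C1CC1[C:8]([OH:2])=[O:6]`, N4-O9 and H9-O2, and two break, O9-H9 and O9-O6. On the left, `COc1cc[n:4]cc1` is a ring of six atoms with a methoxy group on the ring carbon opposite N4, and N4 carries no oxygen. The partner `[O:2]=[C:8]([O:6][OH:9])C1CC1` holds the chain C8, O6, O9, H9, with O2 doubly bonded to C8 and a ring of three carbon atoms attached to C8. On the right, `COc1cc[n+:4]([O-:9])cc1` has O9 on N4, with a formal positive charge on N4 and a formal negative charge on O9. In `[O:6]=[C:8]([OH:2])C1CC1`, the former H9 stands on O2. C8-O2 drops to a single bond, and O6-C8 rises to a double bond. O9 passes from O6 to N4, and H9 passes from O9 to O2.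

As drawn, from left to right, this step is an oxidation of a pyridine at nitrogen to its N-oxide by a peracid.

The saddle point and the minima on both sides were optimised at B3LYP-D3(BJ)/def2-SVP, and every other level here is a single point on those structures. Two things remain open. How high is the barrier of this step, and how far does its number differ from level to level? What does the energy between the two sides come to at each level?

For all that comes next, unless something else is named, an energy here is an electronic energy at B3LYP-D3(BJ)/def2-SVP in the gas phase and a barrier is counted from the separated molecules.

Begin with a level that keeps the basis set of the geometry's own level. For this saddle point, with B3LYP-D3(BJ)/def2-SVP as the reference, B3LYP/def2-SVP//B3LYP-D3(BJ)/def2-SVP gives a barrier, counted from the separated molecules, that is 2.7 kcal/mol higher, in electronic energy in the gas phase.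

The second level differs in both functional and basis set. On the same structures, with B3LYP-D3(BJ)/def2-SVP as the reference, PBE0-D3(BJ)/def2-TZVP//B3LYP-D3(BJ)/def2-SVP gives a barrier, counted from the separated molecules, that is 5.6 kcal/mol higher, in electronic energy in the gas phase.

The third level has a further functional on the basis set of the geometry's own level. Here, with B3LYP-D3(BJ)/def2-SVP as the reference, ωB97X-D/def2-SVP//B3LYP-D3(BJ)/def2-SVP gives a barrier, counted from the separated molecules, that is 8.2 kcal/mol higher, in electronic energy in the gas phase.

The fourth level keeps that functional and changes the basis set. For this step, with B3LYP-D3(BJ)/def2-SVP as the reference, ωB97X-D/def2-TZVP//B3LYP-D3(BJ)/def2-SVP gives a barrier, counted from the separated molecules, that is 10.3 kcal/mol higher, in electronic energy in the gas phase.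

And the barriers themselves, level by level? In the calculation, keeping the structures of the saddle point and of the minima on both sides as B3LYP-D3(BJ)/def2-SVP gave them, the barrier in electronic energy above the separated molecules in the gas phase is 11.0 kcal/mol at B3LYP-D3(BJ)/def2-SVP, 13.7 kcal/mol at B3LYP/def2-SVP, 16.6 kcal/mol at PBE0-D3(BJ)/def2-TZVP, 19.2 kcal/mol at ωB97X-D/def2-SVP and 21.3 kcal/mol at ωB97X-D/def2-TZVP.

Now the two ends of the path, in the same order of levels. The geometry's own level places the step at a reaction energy of -22.9 kcal/mol at B3LYP-D3(BJ)/def2-SVP in the gas phase, in electronic energy, between the separate, relaxed molecules of the two sides. The first single point comes to a reaction energy of -22.6 kcal/mol at B3LYP/def2-SVP//B3LYP-D3(BJ)/def2-SVP in the gas phase, in electronic energy, between the separate, relaxed molecules of the two sides. The second has a reaction energy of -23.3 kcal/mol at PBE0-D3(BJ)/def2-TZVP//B3LYP-D3(BJ)/def2-SVP in the gas phase, in electronic energy, between the separate, relaxed molecules of the two sides. The third arrives at a reaction energy of -22.9 kcal/mol at ωB97X-D/def2-SVP//B3LYP-D3(BJ)/def2-SVP in the gas phase, in electronic energy, between the separate, relaxed molecules of the two sides. The fourth gives a reaction energy of -22.0 kcal/mol at ωB97X-D/def2-TZVP//B3LYP-D3(BJ)/def2-SVP in the gas phase, in electronic energy, between the separate, relaxed molecules of the two sides.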